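Which groups sit on the reacting atoms? The drawn step shows them: `C[C:9]#[N+:1][CH2-:5].CS[C:4](C)=[CH2:6]>>CS[C@@:4]1(C)[CH2:5][N:1]=[C:9](C)[CH2:6]1`. C4 carries a methyl group and a methylthio group, and C6 at the other end of its double bond is an unsubstituted methylene. In the other partner, C5 is a methylene with a formal negative charge, bonded to N1 with its formal positive charge. C9, on the far side of N1, carries a methyl group.

What do the drawn sides say must change? Two bonds form, C9-C6 and C5-C4, while C6-C4 drops to a single bond and N1-C9 drops from a triple to a double bond. C4, C5, N1, C9 and C6 make up the five-membered ring of the product.

The step drawn here, read from left to right, is a 1,3-dipolar cycloaddition of a nitrile ylide to an alkene.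

How high should the barrier be, and how far down should the step go? The forecaster pictured the ylide as a nucleophilic dipole that would suit an electron-poor alkene best. It argued that the methylthio and methyl groups would push density into this alkene and weaken the orbital match. It expected a further cost at the forming C5-C4 bond. It concluded that the barrier should stand above those of acceptor-substituted alkenes. The forecaster reasoned that trading two pi bonds for two sigma bonds should make the step strongly downhill. It thought that building a quaternary carbon at C4 would trim that release.

How high is the climb? Unless something else is named, an energy here is an electronic energy at ωB97M-V/def2-TZVP on geometries from B3LYP-D3(BJ)/def2-SVP in the gas phase and a barrier is counted from the separated molecules. The calculation finds a barrier that comes to 6.6 kcal/mol in electronic energy above the separated molecules at ωB97M-V/def2-TZVP//B3LYP-D3(BJ)/def2-SVP in the gas phase. The blind forecast of 15.0 kcal/mol for the barrier in electronic energy above the separated molecules at ωB97M-V/def2-TZVP//B3LYP-D3(BJ)/def2-SVP in the gas phase was 8.4 kcal/mol too high.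

What does each further kind of energy do to that climb? Zero-point energy is the vibrational energy that a molecule keeps even at absolute zero. Adding it gives a barrier that comes to 7.4 kcal/mol in electronic energy with zero-point energy above the separated molecules at ωB97M-V/def2-TZVP//B3LYP-D3(BJ)/def2-SVP in the gas phase. Next comes a barrier that comes to 7.2 kcal/mol in enthalpy above the separated molecules at ωB97M-V/def2-TZVP//B3LYP-D3(BJ)/def2-SVP in the gas phase. Free energy follows, with a barrier that comes to 19.2 kcal/mol in free energy (harmonic, 1 atm) above the separated molecules at ωB97M-V/def2-TZVP//B3LYP-D3(BJ)/def2-SVP in the gas phase. Going from electronic energy to free energy (harmonic, 1 atm) at B3LYP-D3(BJ)/def2-SVP in the gas phase raises the barrier, counted from the separated molecules, by 12.6 kcal/mol. The treatment of low modes gives a barrier that comes to 19.8 kcal/mol in free energy (low modes after Grimme, 1 atm) above the separated molecules at ωB97M-V/def2-TZVP//B3LYP-D3(BJ)/def2-SVP in the gas phase. A change of standard state gives a barrier that comes to 17.3 kcal/mol in free energy (harmonic, 1 M) above the separated molecules at ωB97M-V/def2-TZVP//B3LYP-D3(BJ)/def2-SVP in the gas phase. Both treatments at once give a barrier that comes to 17.9 kcal/mol in free energy (low modes after Grimme, 1 M) above the separated molecules at ωB97M-V/def2-TZVP//B3LYP-D3(BJ)/def2-SVP in the gas phase.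

From where is the climb counted? The two partners also form a complex, and that complex is a starting point of its own. From it, the same saddle point stands at a barrier that comes to 12.7 kcal/mol in electronic energy above the complex of the two partners at ωB97M-V/def2-TZVP//B3LYP-D3(BJ)/def2-SVP in the gas phase. The free energy of that climb appears as a barrier that comes to 14.4 kcal/mol in free energy (harmonic, 1 atm) above the complex of the two partners at ωB97M-V/def2-TZVP//B3LYP-D3(BJ)/def2-SVP in the gas phase.

Where does the step lead? The step has a -77.9 kcal/mol reaction energy in electronic energy between the separate, relaxed molecules of the two sides at ωB97M-V/def2-TZVP//B3LYP-D3(BJ)/def2-SVP in the gas phase. The blind forecast of -54.0 kcal/mol for the reaction energy in electronic energy between the separate, relaxed molecules of the two sides at ωB97M-V/def2-TZVP//B3LYP-D3(BJ)/def2-SVP in the gas phase was 23.9 kcal/mol too high. The path has a -70.9 kcal/mol reaction energy in electronic energy between the minima at the two ends of the path at ωB97M-V/def2-TZVP//B3LYP-D3(BJ)/def2-SVP in the gas phase. The path also has a -62.4 kcal/mol reaction energy in electronic energy between the minima at the two ends of the path at B3LYP-D3(BJ)/def2-SVP in the gas phase.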